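On seeing `N#C[C@@H]1C[C@@H:9]1[CH:3]=[O:7]`, the forecaster thought of an aldehyde that expels carbon monoxide in one move. Let us draw it out. The formyl carbon C3 hangs on the ring carbon C9 of a three-membered ring, and the cyano group stands on the neighbouring ring carbon. Written with labels, the step is `N#C[C@@H]1C[C@@H:9]1[CH:3]=[O:7]>>N#CC1C[CH2:9]1.[O+:7]#[C-:3]`. The bond C3-C9 breaks, C3-H3 breaks, and C9-H3 forms, so the ring carbon picks up the hydrogen that the formyl group gives away. The products are `N#CC1CC1` and `[C-]#[O+]`, and the three-membered ring is still there at the end.

The forecaster reasoned that the hydrogen would have to slide across the breaking carbon-carbon bond through a bridging position. It reasoned that in this position the hydrogen would be poorly bonded to both carbons, so that the barrier should be costly. The forecaster argued that the surviving ring would offer no relief. The forecaster judged that the cyano group would sit too remote from the three reacting atoms to help or to hurt. It thought that the exocyclic bond of the ring carbon should be somewhat strengthened, which would keep the climb costly. For the geometry, the forecaster pictured C3-C9 as well stretched, and it expected C9-H3 to be still long. The forecaster assumed that the hydrogen would already be displaced toward C9, and it concluded that the saddle point should come late.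

Now we turn to the calculation, geometry to begin with. At the saddle point the reacting atoms C3, H3 and C9 form a ring of three atoms. For the carbon-carbon bond we start from a C3-C9 distance of 1.49 Å at the reactant end of the path, and the optimised saddle point has a C3-C9 distance of 2.14 Å at the transition state. On this length, the forecast of 2.05 Å for C3-C9 was 0.09 Å too short, which counts as a hit. Next we ask where the hydrogen is. The computed structure shows a C9-H3 distance of 1.76 Å. The forecast of 1.45 Å for C9-H3 was 0.31 Å too short. Its old bond is worth a look as well: C9-H3 at the transition state, 1.76 Å, is longer than C3-H3, 1.10 Å.

How high is the climb? A word on conventions: energies are given in electronic energy at ωB97M-V/def2-TZVP//B3LYP-D3(BJ)/def2-SVP in the gas phase, unless something else is named, and a barrier is counted from the minimum at the reactant end of the path. With other functionals we find a barrier of 86.0 kcal/mol in electronic energy above the minimum at the reactant end of the path at B3LYP-D3(BJ)/def2-SVP in the gas phase and a barrier of 88.3 kcal/mol in electronic energy above the minimum at the reactant end of the path at M06-2X/def2-TZVP//B3LYP-D3(BJ)/def2-SVP in the gas phase. Our reference value is a barrier of 87.8 kcal/mol in electronic energy above the minimum at the reactant end of the path at ωB97M-V/def2-TZVP//B3LYP-D3(BJ)/def2-SVP in the gas phase. Set against that, the blind forecast of 82.0 kcal/mol for the barrier in electronic energy above the minimum at the reactant end of the path at ωB97M-V/def2-TZVP//B3LYP-D3(BJ)/def2-SVP in the gas phase was 5.8 kcal/mol too low. The two ends of the path are separated by a reaction energy of -0.8 kcal/mol in electronic energy between the minima at the two ends of the path at ωB97M-V/def2-TZVP//B3LYP-D3(BJ)/def2-SVP in the gas phase.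

That leaves the question of how far the bonds have come at the top. For what follows, the charges are IAO charges and the bond orders are of Wiberg's kind, in the IAO basis, at B3LYP-D3(BJ)/def2-SVP. In these terms, C3-C9 has covered 42% of the way to its product bond order at the transition state, while C9-H3 has covered 8% of the way to its product bond order. For the old bond to hydrogen, C3-H3 has covered 9% of the way to its product bond order. Over the whole set, the three forming and breaking bonds have made 20% of their change in bond order on average. As to the place of the saddle point on the path, the blind forecast that the transition state would be late does not hold: this is an early transition state.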